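What sits on the reacting atoms in `COC(=O)c1ccc([N:5]([SiH3:8])[C:2](C)=[O:3])cc1>>COC(=O)c1ccc(/[N:5]=[C:2](\C)[O:3][SiH3:8])cc1`? N5 is the nitrogen of a tertiary amide and has three partners: Si8, C2 and a carbon of the benzene ring. Si8 belongs to a silyl group, and its three other bonds go to hydrogen. C2 is the carbonyl carbon of an acetyl group: it bears a methyl group and holds O3 by a double bond, and O3 has no other partner.

As drawn, from left to right, this step is a 1,3-shift of a silyl group from nitrogen to oxygen.

What else does the reactant carry? The benzene ring has two substituents, para to each other: N5 and a methyl ester, whose carbonyl carbon is bonded directly to the ring. The ester lies outside the labelled atoms, and it is drawn the same on both sides of the arrow.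

How many molecules take part? One. Reactant and product are isomers, and no atom enters or leaves.

Which bonds change, and what is new in the product? Si8-N5 breaks and Si8-O3 forms. N5-C2 rises to a double bond. C2-O3 drops to a single bond. The product, `COC(=O)c1ccc(/[N:5]=[C:2](\C)[O:3][SiH3:8])cc1`, is a silyl imidate. In it, N5 bears the benzene ring and its double bond to C2, C2 bears the methyl group and O3, and O3 now bears the silyl group.

Gas phase, electronic energies, barriers from the reactant at its lowest located minimum; the geometries come from B3LYP-D3(BJ)/def2-SVP.

At B3LYP/def2-SVP this step's barrier is 10.5 kcal/mol, at B3LYP-D3(BJ)/def2-SVP 11.7 kcal/mol: a move by +1.2 kcal/mol.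

That move has a median of +1.0 kcal/mol in its class (77 steps computed alike) and runs from +0.5 kcal/mol to +1.5 kcal/mol in eight of ten: this step lies inside that span.

The barrier at B3LYP/def2-SVP with the class's median added came within 0.5 kcal/mol of the barrier at B3LYP-D3(BJ)/def2-SVP in eight of ten or more of these steps: allow for as much on a next step of the class.

On this step itself 10.5 kcal/mol with the median added gives 11.5 kcal/mol, 0.2 kcal/mol from the 11.7 kcal/mol at B3LYP-D3(BJ)/def2-SVP: within that allowance.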